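In `C[Si:1](C)(C)[C@@H:4]1[CH:9]=[CH:2][CH:6]=[C:7]1c1ccoc1>>C[Si:1](C)(C)[C@H:9]1[CH:4]=[C:7](c2ccoc2)[CH:6]=[CH:2]1`, the bonds at stake are Si1-C4, which breaks, and Si1-C9, which forms. Start with the left side. A five-membered carbon ring carries the trimethylsilyl group on C4, the one ring carbon that has a hydrogen and stands in no double bond. The furan ring hangs on C7. C9 and C7 are the two ring neighbours of C4, so the silyl group has to step to the next atom along the ring. The ring double bonds have to shift as well: C4-C7 rises to a double bond and C2-C6 rises to a double bond, while C9-C2 drops to a single bond and C6-C7 drops to a single bond. The furan ring stays on C7. As drawn, from left to right, this step is a [1,5]-sigmatropic shift of a silyl group around a cyclopentadiene ring.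

The saddle point of this shift and the minima on both sides were optimised at B3LYP-D3(BJ)/def2-SVP in gas phase. Every other level here is a single point on those geometries. For anyone who wants to work with this compound, two things are open. How high is the barrier for the silyl group on its way from C4 to C9? And how far does that figure change when the level changes?

Barriers are counted from the reactant at its lowest located minimum; unless something else is named they are given in electronic energy, in the gas phase, at B3LYP-D3(BJ)/def2-SVP. One single point keeps the basis set of the geometry, and going from B3LYP-D3(BJ)/def2-SVP to B3LYP/def2-SVP//B3LYP-D3(BJ)/def2-SVP, in electronic energy in the gas phase, moves the barrier, counted from the reactant at its lowest located minimum, by 0.3 kcal/mol, which counts as about the same. A change of basis set comes next, and going from B3LYP-D3(BJ)/def2-SVP to B3LYP-D3(BJ)/6-31G(d)//B3LYP-D3(BJ)/def2-SVP, in electronic energy in the gas phase, moves the barrier, counted from the reactant at its lowest located minimum, by 0.0 kcal/mol, which counts as about the same. With another change of basis set, going from B3LYP-D3(BJ)/def2-SVP to B3LYP-D3(BJ)/def2-TZVP//B3LYP-D3(BJ)/def2-SVP, in electronic energy in the gas phase, moves the barrier, counted from the reactant at its lowest located minimum, by 0.1 kcal/mol, which counts as about the same. Then the functional changes as well, and going from B3LYP-D3(BJ)/def2-SVP to M06-2X/6-31G(d)//B3LYP-D3(BJ)/def2-SVP, in electronic energy in the gas phase, lowers the barrier, counted from the reactant at its lowest located minimum, by 2.3 kcal/mol. Staying with that functional on the triple-zeta basis set, going from B3LYP-D3(BJ)/def2-SVP to M06-2X/def2-TZVP//B3LYP-D3(BJ)/def2-SVP, in electronic energy in the gas phase, lowers the barrier, counted from the reactant at its lowest located minimum, by 2.5 kcal/mol.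

How high, then, is the barrier itself at each level? On the geometries optimised at B3LYP-D3(BJ)/def2-SVP, the saddle point's and those of the minima on both sides, the barrier in electronic energy above the reactant at its lowest located minimum in the gas phase comes to 15.5 kcal/mol at B3LYP-D3(BJ)/def2-SVP, 15.3 kcal/mol at B3LYP/def2-SVP, 15.6 kcal/mol at B3LYP-D3(BJ)/6-31G(d), 15.7 kcal/mol at B3LYP-D3(BJ)/def2-TZVP, 13.2 kcal/mol at M06-2X/6-31G(d) and 13.1 kcal/mol at M06-2X/def2-TZVP.

Each level also has its own number for the two ends of the step, with the silyl group on C4 and on C9. The geometry's own level arrives at a 1.4 kcal/mol reaction energy in electronic energy between the separate, relaxed molecules of the two sides at B3LYP-D3(BJ)/def2-SVP in the gas phase. The single point that keeps its basis set comes to a -0.8 kcal/mol reaction energy in electronic energy between the separate, relaxed molecules of the two sides at B3LYP/def2-SVP//B3LYP-D3(BJ)/def2-SVP in the gas phase. The two changes of basis set bring a 1.5 kcal/mol reaction energy in electronic energy between the separate, relaxed molecules of the two sides at B3LYP-D3(BJ)/6-31G(d)//B3LYP-D3(BJ)/def2-SVP in the gas phase and a 0.9 kcal/mol reaction energy in electronic energy between the separate, relaxed molecules of the two sides at B3LYP-D3(BJ)/def2-TZVP//B3LYP-D3(BJ)/def2-SVP in the gas phase. The remaining two single points yield a 1.2 kcal/mol reaction energy in electronic energy between the separate, relaxed molecules of the two sides at M06-2X/6-31G(d)//B3LYP-D3(BJ)/def2-SVP in the gas phase and a 0.8 kcal/mol reaction energy in electronic energy between the separate, relaxed molecules of the two sides at M06-2X/def2-TZVP//B3LYP-D3(BJ)/def2-SVP in the gas phase.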